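At the reactant end of the path stand two separate molecules, and the step as drawn is `Clc1ccc([C:1]#[N+:2][S-:5])cc1.COC(=O)[CH:7]=[CH2:6]>>COC(=O)[C@@H:7]1[S:5][N:2]=[C:1](c2ccc(Cl)cc2)[CH2:6]1`. The step drawn here, read from left to right, is a 1,3-dipolar cycloaddition of a nitrile sulfide to an alkene. The first molecule, `Clc1ccc([C:1]#[N+:2][S-:5])cc1`, contains a chain of three atoms, C1, N2 and S5. A triple bond joins C1 to N2, a single bond joins N2 to S5, and the formal charges are positive on N2 and negative on S5. C1 also bears a chlorophenyl ring. The second molecule, `COC(=O)[CH:7]=[CH2:6]`, has a double bond between C6 and C7. C6 is a methylene end, and C7 carries one hydrogen and the ester group.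

The product, `COC(=O)[C@H:7]1[CH2:6][C:1](c2ccc(Cl)cc2)=[N:2][S:5]1`, contains a five-membered ring with one sulfur, one nitrogen and three carbon atoms, and it carries no formal charges. Going round that ring gives S5, N2, C1, C6, C7 and back to S5. Two bonds form: C1-C6 joins the carbon bearing the chlorophenyl ring to the methylene end, and S5-C7 joins the sulfur to the carbon bearing the ester group. C6-C7 drops to a single bond. C1-N2 is drawn triple on the left and double on the right. The chlorophenyl ring and the ester group are drawn unchanged on both sides.

Several things stay open. Where on the path does the transition state lie? How high does it stand? What separates the two ends of the path in energy? And how do the changes of the two new bonds lie along the path, in one stage or in several?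

Two quantities describe each new bond: the distance between its atoms and its bond order. The bond orders are of Wiberg's kind, in the IAO basis. Unless something else is named, an energy here is an electronic energy at B3LYP-D3(BJ)/def2-SVP in the gas phase, and a barrier is counted from the complex of the two partners. The atom pairs to look at are C1 with C6 and S5 with C7. In the calculation, 3% into the stretch of the path in which the bonds change, the electronic energy at B3LYP-D3(BJ)/def2-SVP in the gas phase stands at 8.0 kcal/mol above the complex of the two partners; C1-C6 is 2.70 Å long (bond order 0.06), S5-C7 is 3.07 Å long (0.06).

The next place to look is the saddle point, with the same two atom pairs in view. The transition state comes at 35% of the stretch of the path in which the bonds change. Judged by how far the bond changes have come, the transition state is early. At that place, 35% into the stretch of the path in which the bonds change, the electronic energy at B3LYP-D3(BJ)/def2-SVP in the gas phase stands at 11.8 kcal/mol above the complex of the two partners; C1-C6 is 2.25 Å long (bond order 0.28), S5-C7 is 2.80 Å long (0.20). The point at 35% of that stretch is not the path's end: its energy stands 45.1 kcal/mol above the minimum at the product end of the path. The step carries a reaction energy of -33.3 kcal/mol in electronic energy between the minima at the two ends of the path at B3LYP-D3(BJ)/def2-SVP in the gas phase.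

How high is the saddle point? The path has a barrier of 11.8 kcal/mol in electronic energy above the complex of the two partners at B3LYP-D3(BJ)/def2-SVP in the gas phase. Beside it stands a barrier of 13.9 kcal/mol in electronic energy above the complex of the two partners at ωB97M-V/def2-TZVP//B3LYP-D3(BJ)/def2-SVP in the gas phase.

And how do the changes of the two new bonds lie along the path? Along the path the bonds change in one stage. Taking each new bond on its own, C1-C6 is half changed at 48% of the stretch of the path in which the bonds change. S5-C7 is half changed at 57% of that stretch. With the geometries unchanged, a better level, ωB97M-V/def2-TZVP, gives this step a reaction energy of -43.8 kcal/mol.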